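Student: How far along its path does the saddle point of this step lie, and where does that put it among the steps of its class?

Tutor: Start at the reactant end of the path, where the two partners form a complex and every bond is still as drawn. The reaction, with its reacting atoms labelled, is `Clc1ccccc1[C:2]([CH:1]=[C:6]=[O:3])=[O:4].FC(F)(F)[CH:9]=[O:10]>>FC(F)(F)[C@H:9]1[O:4][C:2](c2ccccc2Cl)=[CH:1][C:6](=[O:3])[O:10]1`. The step drawn here, read from left to right, is a [4+2] cycloaddition of an alpha-oxoketene with a carbonyl compound to a 1,3-dioxin-4-one.

Take the ketene partner and read along its chain. C6 is the ketene carbon, with a double bond to O3 and a double bond to C1. C1 bears one hydrogen and links C6 to C2. C2 is a ketone carbon with a double bond to O4, and it bears a phenyl ring. That ring has a chlorine in the ortho position, on the ring carbon next to the one joined to C2. So the chain O4, C2, C1, C6 has four atoms, and its two ends are O4 and C6.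

Now the other partner. It is an aldehyde: C9 has a double bond to O10 and bears one hydrogen and the trifluoromethyl group. C9 and O10 are the two atoms that join the ends of the chain.

Next, the bonds. O4-C9 is a new bond, and it links the oxygen end of the chain to the aldehyde carbon. C6-O10 is the other new bond, and it links the ketene carbon to the aldehyde oxygen. Two bonds form in this step, and none is marked as breaking outright. The double bonds of the chain shift instead. O4-C2 drops to a single bond, C2-C1 rises to a double bond, and C1-C6 drops to a single bond. In the aldehyde partner, C9-O10 drops to a single bond. As drawn, O3 remains a carbonyl oxygen on C6.

Finally, read the product. It contains a six-membered ring. Going round that ring from C9, the atoms are O4, C2, C1, C6 and O10, and then C9 again. C9 is now a stereocentre between the two ring oxygens, and it still bears its hydrogen and the trifluoromethyl group. C2 keeps the ortho-chlorophenyl group, C1 keeps its hydrogen, and C6 is the carbonyl carbon of the ring.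

Energies are electronic, at B3LYP-D3(BJ)/def2-SVP in the gas phase, counted from the complex of the two partners; how far a bond has come means the share made of its change in Wiberg bond order between the path's two ends. This step's barrier is 6.2 kcal/mol and its reaction energy -25.6 kcal/mol. At the saddle point O4-C9 measures 1.98 Å (bond order 0.29) and C6-O10 measures 2.11 Å (bond order 0.19). At the saddle point the two forming bonds have come 23% of their way on the mean; its class, 91 steps computed alike, has a median of 24%, with eight of ten from 21% to 31%: this step lies inside that span. These steps split at their median reaction energy, -23.1 kcal/mol: the more downhill half has its saddle points at a median of 23%, the other half at 27%: in this class the bonds have come less far at the saddle points of the more downhill steps; this step is of the more downhill half. Beside two other classes computed alike, from the most downhill on, each with its median reaction energy and the median of how far the bonds have come at its saddle points: 205 steps of the kind a Curtius rearrangement: -47.6 kcal/mol, 34%; this step's own class, 91 steps: -23.1 kcal/mol, 24%; 61 steps of the kind a Chugaev elimination: +3.3 kcal/mol, 45%. Eight of ten or more of the steps of this step's class keep within 7 points of its median; allow for as much on a next step of the class; less far the more downhill that next step is. At the more reliable ωB97M-V/def2-TZVP the median reaction energy for the Curtius rearrangement would be about -56 kcal/mol in place of -47.6 kcal/mol.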